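`O=c1o[cH:8][cH:6][c:1](-c2ccccc2)[cH:4]1.Cl[C:9]#[CH:3]>>O=C1O[C@@H:8]2[CH:6]=[C:1](c3ccccc3)[C@H:4]1[CH:3]=[C:9]2Cl`

`O=c1o[cH:8][cH:6][c:1](-c2ccccc2)[cH:4]1.[CH:3]#[CH:9]>>O=C1O[C@@H:8]2[CH:6]=[C:1](c3ccccc3)[C@H:4]1[CH:3]=[CH:9]2`

Each of the two reactions drawn here, read from left to right, is a Diels-Alder reaction of a 2-pyrone with an alkyne.

Single change: the chloro member carries a chlorine on C9 of the alkyne, and the hydrogen member carries a hydrogen in that spot. C9 is itself a reacting atom, so the chlorine sits directly on an atom that gains a bond. The alkyne partner is chloroacetylene in the chloro member and acetylene in the hydrogen member, with a hydrogen on C3 in both. The other partner is the same molecule each time: the pyrone, a six-membered ring lactone with its ring oxygen bound to C8, its carbonyl carbon bound to C4, and a phenyl group on C1. Its diene runs through C8, C6, C1 and C4. Two bonds form, C4-C3 and C8-C9; as drawn, none breaks. C6-C8 and C4-C1 drop to single bonds, C1-C6 rises to a double bond, and C3-C9 goes from triple to double. Each product is a bridged bicyclic lactone with C4 and C8 as bridgeheads, linked by three bridges of two atoms each: the ester unit, the C1-C6 alkene bearing the phenyl group, and the new C3-C9 alkene. In the chloro member's product, the chlorine stays on C9, now an alkene carbon.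

The energies at both levels rest on the geometries optimised at B3LYP-D3(BJ)/def2-SVP; either member's barrier starts from the separated molecules; the kind of energy and the medium stay the same throughout: electronic energy, in the gas phase; no lower barrier is named where the two lie within 1.0 kcal/mol.

For the chloro member the barrier at M06-2X/def2-TZVP is 24.2 kcal/mol, for the hydrogen member it is 23.1 kcal/mol; between the two lies a gap of 1.1 kcal/mol, the hydrogen member being the lower.

At ωB97M-V/def2-TZVP the calculation gives 23.4 kcal/mol for the chloro member and 23.1 kcal/mol for the hydrogen member; at 0.3 kcal/mol apart the two are too close to call.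

The change from M06-2X/def2-TZVP to ωB97M-V/def2-TZVP moves the chloro member's barrier by -0.8 kcal/mol and the hydrogen member's by 0.0 kcal/mol; the gap, the hydrogen member's barrier less the chloro member's, goes from -1.1 kcal/mol to -0.3 kcal/mol: a move of 0.8 kcal/mol.

Among 533 counted pairs that 315 reactions of the class form, barriers move by 0.5 kcal/mol in the median, gaps by 0.3 kcal/mol, each taken without its sign; in eight of ten pairs the gap moves by 0.6 kcal/mol at most; where the gap is called at M06-2X/def2-TZVP, in 319 pairs, the order holds at ωB97M-V/def2-TZVP in 273, turns in none and is too close to call in 46; this pair is one of those counted.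

For a further pair of this class, what the gap is at M06-2X/def2-TZVP serves as the estimate at ωB97M-V/def2-TZVP, and 0.6 kcal/mol is what eight of ten keep within; the barriers themselves move somewhat further: 0.5 kcal/mol in the median against 0.3 kcal/mol, less than twice as far; these numbers leave aside how near either level comes to the truth.

This pair's own move of the gap, 0.8 kcal/mol, lies beyond the 0.6 kcal/mol of eight in ten; the pair's order, called at M06-2X/def2-TZVP, comes too close to call at ωB97M-V/def2-TZVP.

How often such an estimate holds was counted on some computed cases of the class; for further cases it may hold less often.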